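`C[C:2](C)=[CH:9]CC#N.C1CC1[C:6](=[O:8])[O:7][OH:1]>>C[C:2]1(C)[C@H:9](CC#N)[O:1]1.C1CC1[C:6]([OH:8])=[O:7]`

`C[C:2](C)=[CH:9]C(F)(F)F.C1CC1[C:6](=[O:8])[O:7][OH:1]>>C[C:2]1(C)[C@@H:9](C(F)(F)F)[O:1]1.C1CC1[C:6]([OH:8])=[O:7]`

As drawn, from left to right, either reaction is an epoxidation of an alkene by a peracid (the Prilezhaev reaction).

The single change between the two structures is the group on C9: a cyanomethyl group in the cyanomethyl member and a trifluoromethyl group in the trifluoromethyl member. In both members the alkene has its double bond between C2 and C9. C2 carries two methyl groups, and C9 carries one hydrogen and the varied group. The cyanomethyl group is joined to C9 through a methylene carbon that bears the cyano group, and the trifluoromethyl group through a carbon that bears three fluorine atoms. The varied group therefore sits directly on one of the two alkene carbons, an atom that gains a bond to oxygen. The oxidant in both members is a peracid with a cyclopropyl group on its carbonyl carbon. In this peracid, C6 is double-bonded to O8 and single-bonded to O7, and O7 is joined to O1, which carries H1. Across the reaction, O1-O7 and O1-H1 break, while C2-O1, C9-O1 and H1-O8 form. C2-C9 drops to a single bond, O7-C6 rises to a double bond, and C6-O8 drops to a single bond. One product is an epoxide, with the two methyl groups on C2 and the varied group on C9. The other is cyclopropanecarboxylic acid, with the former H1 on O8 and O7 as its carbonyl oxygen.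

The two barriers have the same kind of zero: the separated molecules; the numbers compared are barriers at B3LYP-D3(BJ)/def2-SVP in the gas phase; a gap is called only where it is larger than 1.0 kcal/mol; each structure is optimised at B3LYP-D3(BJ)/def2-SVP, and the harmonic frequencies are computed on it at the same level; the free energies are for 298.15 K, each molecule taken as an ideal gas at 1 atm; at the saddle point the two molecules move as one: of two molecules' translation and rotation only one molecule's is left, and the free energy counts that loss where the electronic energy does not.

The barriers in electronic energy are 9.0 kcal/mol for the cyanomethyl member and 13.3 kcal/mol for the trifluoromethyl member, a gap of 4.3 kcal/mol with the cyanomethyl member as the lower.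

The cyanomethyl member comes to a barrier of 19.8 kcal/mol in free energy, the trifluoromethyl member to one of 24.0 kcal/mol, a gap of 4.2 kcal/mol with the cyanomethyl member as the lower.

Going from electronic energy to free energy, the barrier of the cyanomethyl member moves by +10.8 kcal/mol, that of the trifluoromethyl member by +10.7 kcal/mol; the trifluoromethyl member's barrier less the cyanomethyl member's makes a gap of +4.3 kcal/mol before the change and of +4.2 kcal/mol after, a move of 0.1 kcal/mol.

Over 734 counted pairs, made of 482 reactions of this class, the median size of a barrier's move is 10.9 kcal/mol, that of a gap's move 0.4 kcal/mol; 0.9 kcal/mol or less is the move of eight gaps in ten; of the 534 pairs whose gap is called in electronic energy, the order in free energy is the same in 489, the reverse in 1 and too close to call in 44; this pair is among those counted.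

For a further pair of this class, the gap in electronic energy stands for the gap in free energy, give or take 0.9 kcal/mol in eight cases of ten; a barrier by itself moves by 10.9 kcal/mol in the median, at least twice as far as a gap (0.4 kcal/mol); how true the harmonic treatment is lies outside these numbers.

For this pair the gap's move is 0.1 kcal/mol: within the 0.9 kcal/mol that covers eight cases of ten; the order of the two holds, with the cyanomethyl member the lower in electronic energy as in free energy.

How often such an estimate holds was counted on some computed cases of the class; for further cases it may hold less often.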